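`[CH2:2]=[CH:3][CH:1]=[CH2:8].Clc1ccccc1[CH:9]=[O:7]`

Six atoms make up the ring in which the bonds change at the transition state, and its shape is exo in both members of this pair. Four of the six are C2, C3, C1 and C8 of the diene; the other two are C9 and O7 of the aldehyde `O=Cc1ccccc1Cl`. The chlorine on the benzene ring stands outside these six atoms. The hydrogen member starts from the diene `C=CC=C` and is drawn as `[CH2:2]=[CH:3][CH:1]=[CH2:8].Clc1ccccc1[CH:9]=[O:7]>>Clc1ccccc1[C@H:9]1[CH2:2][CH:3]=[CH:1][CH2:8][O:7]1`. Here C2-C9 forms and C8-O7 forms. C3-C1 rises to a double bond, while C2-C3, C1-C8 and C9-O7 each drop to a single bond.

The fluoro member is drawn as `F/[CH:2]=[CH:3]/[CH:1]=[CH2:8].Clc1ccccc1[CH:9]=[O:7]>>F[C@@H:2]1[CH:3]=[CH:1][CH2:8][O:7][C@H:9]1c1ccccc1Cl`. Its diene is `[CH2:8]=[CH:1]/[CH:3]=[CH:2]/F`, and its product is `F[C@@H:2]1[CH:3]=[CH:1][CH2:8][O:7][C@H:9]1c1ccccc1Cl`. One hydrogen on C2 has given way to fluorine, and nothing else differs between the two members. The change therefore sits directly on an atom that gains a bond, and C8 remains a methylene end.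

What does fluorine at this position do to the barrier? Is anything altered at the new bond on its own carbon, at the new bond on the opposite side of the ring, or at both? What charge does C2 carry at the transition state, and where does each step end?

Energies are given in electronic energy at ωB97M-V/def2-TZVP//B3LYP-D3(BJ)/def2-SVP in the gas phase and a barrier is counted from the separated molecules, unless something else is named. Side by side, from the hydrogen member to the fluoro member the barrier in electronic energy above the separated molecules at ωB97M-V/def2-TZVP//B3LYP-D3(BJ)/def2-SVP in the gas phase goes up by 2.3 kcal/mol, from 25.3 kcal/mol to 27.6 kcal/mol.

The transition states come next. The charges are IAO charges and the bond orders are of Wiberg's kind, in the IAO basis, at B3LYP-D3(BJ)/def2-SVP. The bond on the substituted carbon is C2-C9, and the question there is how it stands against C8-O7 within each member. In the calculation, C2-C9 and C8-O7 are about equally far along at the transition state of the hydrogen member, and at the transition state of the fluoro member, C8-O7 and C2-C9 are about equally far along. As for the place on the path, the transition state is central in both members. Across the pair, the two members are about the same in the mean share of their change in bond order that the two forming bonds have made, the charge on C8, the charge on C9, the charge on O7 and the synchronicity, all at the transition state.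

The contrast lies on the carbon that carries the change. The charge on C2 at the transition state of the hydrogen member, -0.29 e, is more negative than that at the transition state of the fluoro member, 0.14 e. The calculation assigns no cause here, and none is offered.

Where does each step end? Each path closes its own six-membered ring, and in the fluoro product the fluorine stands on C2, next to C9. For the two steps, the reaction energy in electronic energy between the separate, relaxed molecules of the two sides at ωB97M-V/def2-TZVP//B3LYP-D3(BJ)/def2-SVP in the gas phase for the hydrogen member, -26.5 kcal/mol, is lower than that for the fluoro member, -25.3 kcal/mol.

The geometry optimisations carry barriers of their own, and there the barrier in electronic energy above the separated molecules at B3LYP-D3(BJ)/def2-SVP in the gas phase for the hydrogen member, 19.8 kcal/mol, is lower than that for the fluoro member, 21.6 kcal/mol.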